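Two groups stand next to the reacting atoms in `N#CC[N:8]=[N+:7]=[N-:5].Fc1cc(F)cc(C[C:1]#[CH:2])c1>>N#CC[n:8]1[n:7][n:5][c:1](Cc2cc(F)cc(F)c2)[cH:2]1`. On the azide, N8 carries a methylene group that bears the cyano group; the other end of the azide, N5, carries the formal negative charge, and N7 between them carries the formal positive charge. On the alkyne, C1 carries a methylene group linked to a phenyl ring with two fluorines, while the terminal carbon C2 carries only hydrogen. In the product, N8 is joined to C2 and N5 to C1, so a five-membered ring closes that holds N8, N7, N5, C1 and C2. Two bonds form, N8-C2 and N5-C1, and the two substituents end up on N8 and C1.

As drawn, from left to right, this step is a 1,3-dipolar cycloaddition of an azide to an alkyne.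

The saddle point and the minima on both sides were optimised at B3LYP-D3(BJ)/def2-SVP; every other level in this discussion is a single point on those geometries. Two questions are open. How high is the barrier to these two new bonds at the level of the geometry? And what do other levels assign to this same saddle point?

What follows is electronic energy at B3LYP-D3(BJ)/def2-SVP in the gas phase, with each barrier counted from the separated molecules, wherever nothing else is named. On that footing the step faces a barrier of 13.6 kcal/mol above the separated molecules, in electronic energy at B3LYP-D3(BJ)/def2-SVP in the gas phase. Take next the level with the same name and basis set, with the dispersion term absent. There the step faces a barrier of 18.8 kcal/mol above the separated molecules, in electronic energy at B3LYP/def2-SVP//B3LYP-D3(BJ)/def2-SVP in the gas phase. Two further levels differ from the geometry's own in both name and basis set. The first of them assigns the step a barrier of 19.3 kcal/mol above the separated molecules, in electronic energy at ωB97M-V/def2-TZVP//B3LYP-D3(BJ)/def2-SVP in the gas phase. The second assigns it a barrier of 21.3 kcal/mol above the separated molecules, in electronic energy at ωB97X-D/def2-TZVP//B3LYP-D3(BJ)/def2-SVP in the gas phase.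

What of the two ends of the path? The step carries a -75.1 kcal/mol reaction energy between the separate, relaxed molecules of the two sides, in electronic energy at B3LYP-D3(BJ)/def2-SVP in the gas phase. With the dispersion term absent, the entry is a -69.5 kcal/mol reaction energy between the separate, relaxed molecules of the two sides, in electronic energy at B3LYP/def2-SVP//B3LYP-D3(BJ)/def2-SVP in the gas phase. The two further levels assign a -74.2 kcal/mol reaction energy between the separate, relaxed molecules of the two sides, in electronic energy at ωB97M-V/def2-TZVP//B3LYP-D3(BJ)/def2-SVP in the gas phase and a -73.3 kcal/mol reaction energy between the separate, relaxed molecules of the two sides, in electronic energy at ωB97X-D/def2-TZVP//B3LYP-D3(BJ)/def2-SVP in the gas phase.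

How large is each difference from the geometry's own level? The dispersion term has a figure of its own: at B3LYP-D3(BJ)/def2-SVP, in electronic energy, the D3(BJ) dispersion term lowers the barrier, counted from the separated molecules, by 5.2 kcal/mol. For the first of the two further levels, going from B3LYP-D3(BJ)/def2-SVP to ωB97M-V/def2-TZVP//B3LYP-D3(BJ)/def2-SVP, in electronic energy in the gas phase, raises the barrier, counted from the separated molecules, by 5.7 kcal/mol. For the second, going from B3LYP-D3(BJ)/def2-SVP to ωB97X-D/def2-TZVP//B3LYP-D3(BJ)/def2-SVP, in electronic energy in the gas phase, raises the barrier, counted from the separated molecules, by 7.7 kcal/mol.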